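`N[CH:9]=[O:8].N/[CH:3]=[CH:5]\N`

C9-C5, O8-C3, C5-C3 and C9-O8: which of these bonds have to be made in `N[CH:9]=[O:8].N/[CH:3]=[CH:5]\N>>N[CH:9]1[O:8][CH:3](N)[CH:5]1N`, and which have to give up a double bond?

A carbon-carbon bond forms, a carbon-oxygen bond forms, a carbon-carbon double bond becomes a single bond and a carbon-oxygen double bond becomes a single bond: this step and the other members of its class, steps that start from two molecules, taken from a public data set and computed anew, share this pattern of bonds. Of a structure only the changing bonds, and which of them have an atom in common, decide on membership; 10 non-hydrogen atoms is the largest member's size.

What are the two molecules? One of them, `N[CH:9]=[O:8]`, is formamide: C9 is its carbonyl carbon, doubly bonded to O8, and C9 also bears an amino group and a hydrogen. The other, `N/[CH:3]=[CH:5]\N`, is an alkene: C3 and C5 are joined by the double bond, and each of these two carbons bears an amino group and a hydrogen.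

Which atom of one molecule meets which atom of the other? The carbonyl carbon C9 pairs with C5, and the carbonyl oxygen O8 pairs with C3. C9-C5 forms and O8-C3 forms. C5-C3 drops to a single bond, and C9-O8 drops to a single bond.

What is new in the product? `N[CH:9]1[O:8][CH:3](N)[CH:5]1N` holds a four-membered ring of one oxygen and three carbons, closed by the two new bonds. O8 now bears two carbons, C9 and C3. C9 and C3 each carry O8 and an amino group, and C5 carries its amino group between those two carbons.

In this class two molecules meet at the saddle point; its barriers here are measured from the separated molecules, at B3LYP-D3(BJ)/def2-SVP, gas phase, on that level's own geometries and harmonic frequencies. At absolute zero the vibrations still hold energy, the zero-point energy; its change up to the saddle point corrects the electronic barrier. This step's barrier is 40.1 kcal/mol in electronic energy and 41.7 kcal/mol with zero-point energy: a correction of +1.6 kcal/mol. Among 181 steps of this class the correction runs from +0.1 kcal/mol to +2.0 kcal/mol in four cases of five, with +1.0 kcal/mol as its median; the step told here lies inside that range. With only the electronic barrier of a further step in hand: add 1.0 kcal/mol, keep 1.0 kcal/mol as margin; at least four of five counted steps lay inside. The rule's answer for this step is 41.1 kcal/mol, the calculated barrier 41.7 kcal/mol; they part by 0.6 kcal/mol: inside the margin.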